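Question: how far apart do the two computed barriers of this step lie, where does the step stand in its class, and what allowance carries over to a next step of that class?

As drawn, methyl and methoxy groups sit on the reacting atoms of the reaction `[H]/N=[C:7]([O:2]C)/[C:3](C)=[CH:6]/C>>C[O:2][CH:6](C)[C:3](C)=[C:7]=N`. What changes in this step is this: a carbon-oxygen bond forms, a carbon-oxygen bond breaks, a carbon-carbon single bond becomes a double bond and a carbon-carbon double bond becomes a single bond; the class of this step holds steps that start from one molecule, taken from two public data sets and computed anew, that share one pattern of such changes with it. In the steps of one class the same bonds change and the same ones share an atom; the members have at most 10 non-hydrogen atoms.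

The reactant is a methyl imidate. C7 bears the methoxy group through O2, is doubly bonded to a nitrogen that carries one hydrogen, and is singly bonded to C3. C3 bears a methyl group and is doubly bonded to C6, which carries a methyl group and one hydrogen. The step shifts the methoxy group from C7 to C6, the other end of the three-carbon chain. The O2-C7 bond breaks and the C6-O2 bond forms in the same step, while C6-C3 drops to a single bond and C3-C7 rises to a double bond. At the saddle point O2, C7, C3 and C6 form a ring of four atoms. The product is a ketenimine: C7 now stands between two double bonds, one to C3 and one to nitrogen, and C6 now bears the methoxy group beside its methyl group and hydrogen.

Both barriers are electronic energies in the gas phase, counted from the minimum at the reactant end of the path, on geometries from B3LYP-D3(BJ)/def2-SVP. 69.1 kcal/mol at B3LYP/def2-SVP, 68.9 kcal/mol at B3LYP-D3(BJ)/def2-SVP: this step's barrier moves by -0.2 kcal/mol between the two. Among the 302 steps of its class computed alike the median move is -0.4 kcal/mol; between -1.1 kcal/mol and +0.2 kcal/mol lie eight of ten: this step lies inside that span. In the median the class hardly moves, by -0.4 kcal/mol: what matters is the allowance; what carries over to a next step computed alike is the barrier at B3LYP/def2-SVP plus the class's median, with an allowance of 0.7 kcal/mol, as an estimate of the barrier at B3LYP-D3(BJ)/def2-SVP: in the class itself that held for eight of ten or more of the steps. With nothing added this step's barriers at B3LYP/def2-SVP and at B3LYP-D3(BJ)/def2-SVP lie 0.2 kcal/mol apart; adding the median gives 68.7 kcal/mol and leaves 0.2 kcal/mol: within the allowance. This step is one of the 302 steps counted.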